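`C[C@@:5]1(O)C[CH:9]=[C:3](O)[C:7]1=O`

Student: How far does the barrier of this ring contraction depend on the level at which it is evaluated?

Tutor: Start with the ring of atoms in which the bonds change. At the saddle point the reacting atoms C5, C7, C3 and C9 form a ring of four atoms. Now read the reactant, `C[C@@:5]1(O)C[CH:9]=[C:3](O)[C:7]1=O`. It is a five-membered carbon ring. C5 carries a methyl group and a hydroxyl group and is bonded to the carbonyl carbon C7. C7 is bonded to C3, which carries the second hydroxyl group and is drawn with a double bond to C9. A methylene group links C9 back to C5.

In the product, `C[C@@:5]1(O)C[C@@H:9]1[C:3](O)=[C:7]=O`, a three-membered ring is drawn that holds C5, the methylene carbon and C9. To get there, C5-C9 forms and C5-C7 breaks. In the same step C7-C3 rises to a double bond and C3-C9 drops to a single bond. C7 then stands outside the ring, doubly bonded both to its oxygen and to C3.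

The saddle point and the minima on both sides were optimised at B3LYP-D3(BJ)/def2-SVP in the gas phase; every other level named below is a single point on those structures. Before any energy, one convention: unless something else is named, an energy here is an electronic energy at B3LYP-D3(BJ)/def2-SVP in the gas phase, and a barrier is counted from the minimum at the reactant end of the path.

What does leaving out the dispersion term do to the barrier? And what do the two other levels do to it?

The shifts come before the barriers themselves. For the nearest relative of the geometry's own level, in electronic energy in the gas phase, the change from B3LYP-D3(BJ)/def2-SVP to B3LYP/def2-SVP//B3LYP-D3(BJ)/def2-SVP moves the barrier, counted from the minimum at the reactant end of the path, by 0.2 kcal/mol, which counts as about the same. Next in line, in electronic energy in the gas phase, the change from B3LYP-D3(BJ)/def2-SVP to M06-2X/def2-TZVP//B3LYP-D3(BJ)/def2-SVP raises the barrier, counted from the minimum at the reactant end of the path, by 5.1 kcal/mol. For the remaining level, in electronic energy in the gas phase, the change from B3LYP-D3(BJ)/def2-SVP to ωB97M-V/def2-TZVP//B3LYP-D3(BJ)/def2-SVP raises the barrier, counted from the minimum at the reactant end of the path, by 7.1 kcal/mol.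

How high, then, is the barrier at each of these levels? In the same order, keeping the structures of the saddle point and of the minima on both sides as B3LYP-D3(BJ)/def2-SVP gave them, the barrier in electronic energy above the minimum at the reactant end of the path in the gas phase is 83.3 kcal/mol at B3LYP-D3(BJ)/def2-SVP, 83.5 kcal/mol at B3LYP/def2-SVP, 88.3 kcal/mol at M06-2X/def2-TZVP and 90.4 kcal/mol at ωB97M-V/def2-TZVP.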